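Read the groups around the reacting atoms straight off the drawing: `C[C:5]1=[C:10](c2ccncc2)[CH2:6][CH:11]=[CH:1][CH2:4]1>>C[c:5]1[c:10](-c2ccncc2)[cH:6][cH:11][cH:1][cH:4]1.[H][H]`. The reactant, `C[C:5]1=[C:10](c2ccncc2)[CH2:6][CH:11]=[CH:1][CH2:4]1`, is a six-membered carbon ring with two double bonds in it, C10-C5 and C1-C11, and two methylene carbons, C6 and C4, that separate those double bonds. The products are `Cc1ccccc1-c1ccncc1`, a benzene ring with a methyl group and a pyridine ring on neighbouring carbons, and dihydrogen, `[H][H]`. As drawn, from left to right, this step is a loss of dihydrogen from a cyclohexa-1,4-diene to an arene.

The hydrogens that leave are H6 on C6 and H4 on C4. Each of these two carbons has a second hydrogen, and that one stays on the ring. C6 and C4 stand opposite each other in the ring, with two ring atoms between them either way round: C10 and C5 on one side, C11 and C1 on the other.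

The two sides differ in what they bear. C10 carries the pyridine ring, joined through the carbon opposite the ring nitrogen, and C10 is bonded directly to C6. C5 carries the methyl group and is bonded directly to C4. C11 and C1 carry one hydrogen each and no other group. The reacting carbons themselves bear hydrogens alone, and each substituent sits one atom away from a reacting carbon. The pyridine ring stays on C10 and the methyl group stays on C5 in the product.

At the reacting atoms, H6-C6 breaks, C4-H4 breaks and H6-H4 forms. H6 and H4 sit on different carbons, so the new bond joins two atoms that are bonded to separate ring positions in the reactant. The ring bonds change as well. C6-C10, C6-C11, C5-C4 and C4-C1, single as drawn in the reactant, gain double-bond character. C10-C5 and C1-C11, double as drawn, give up double-bond character. In the product all six of these atoms belong to the benzene ring, and C6 and C4 each bear one hydrogen, like C11 and C1.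

Counted from the minimum at the reactant end of the path, the energies are electronic, at B3LYP-D3(BJ)/def2-SVP in the gas phase; how far a bond has come is measured by the share made of its change in Wiberg bond order from end to end of the path. The step has a barrier of 45.1 kcal/mol and a reaction energy of -2.4 kcal/mol. The saddle point has H6-H4 at 1.03 Å (bond order 0.43), H6-C6 at 1.50 Å (bond order 0.46) and C4-H4 at 1.51 Å (bond order 0.45). On the mean the three forming and breaking bonds have come 48% of their way at the saddle point; the 113 steps of its class computed alike show a median of 48%, eight of ten between 46% and 48%: this step lies at the upper edge of that span, within a point of its end. Of these steps the half with a reaction energy of -2.4 kcal/mol or under has its saddle points at a median of 47%, the other half at 48%: within a point of each other: in this class the two halves do not part; this step is of the more downhill half. Beside two other classes computed alike, from the most downhill on, each with its median reaction energy and the median of how far the bonds have come at its saddle points: a 1,3-dipolar cycloaddition of a nitrile oxide to a nitrile, 69 steps: -52.6 kcal/mol, 21%; a cycloreversion of a primary ozonide to a carbonyl oxide and a carbonyl compound, 32 steps: -10.1 kcal/mol, 54%; this step's class, 113 steps: -2.4 kcal/mol, 48%. A next step of this step's class has 2 points to allow for around the class's median: eight of ten or more of its steps keep within that.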